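Start with the groups on and next to the reacting atoms in the drawing: `CC(=O)OC[C:8](=[CH2:9])[CH2:3][O:6][S@@:5](C)=O>>CC(=O)OC[C:8]([CH2:9][S@:5](C)(=O)=[O:6])=[CH2:3]`. The step drawn here, read from left to right, is a [2,3] rearrangement of an allyl sulfinate to an allyl sulfone. In the reactant, C9 is a bare methylene end, joined by a double bond to C8. C8 carries two further arms: an acetoxymethyl group and the methylene C3. C3 bears O6, the oxygen that links the carbon frame to sulfur. S5 bears O6, a methyl group and a second oxygen, held by a double bond. The link through O6 is the one connection between S5 and the carbon frame. C3-O6 breaks and C9-S5 forms. C9-C8 drops to a single bond, C8-C3 rises to a double bond, and O6-S5 rises to a double bond. At the saddle point the reacting atoms C3, O6, S5, C9 and C8 form a ring of five atoms. In the sulfone, S5 is bonded directly to carbon and bears C9, the methyl group and two doubly bonded oxygens, while C3 is the new methylene end. In this class one molecule passes through the saddle point; its barriers here are measured from the reactant at its lowest located minimum, at B3LYP-D3(BJ)/def2-SVP, gas phase, on that level's own geometries and harmonic frequencies. To the electronic barrier is added the change in zero-point energy, the energy that a molecule's vibrations keep even at absolute zero. In electronic energy the barrier is 34.9 kcal/mol, with zero-point energy 33.7 kcal/mol: this step's correction comes to -1.2 kcal/mol. 48 steps counted for the class: a median correction of -1.1 kcal/mol, four in five between -1.4 kcal/mol and -0.9 kcal/mol; this step's correction lies inside that range. The rule to carry over: electronic barrier less 1.1 kcal/mol gives the barrier with zero-point energy, within 0.3 kcal/mol for at least four in five counted steps. Checked on this step itself: 33.8 kcal/mol from the rule, 33.7 kcal/mol from the calculation, a distance of 0.1 kcal/mol, inside the margin.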